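`C[C@H]1N[C@H]1[C@H:1]1C[NH:8]1`

N8-H1 forms and C1-H1 breaks in this reaction: `C[C@H]1N[C@H]1[C@H:1]1C[NH:8]1>>C[C@H]1N[C@H]1[C-:1]1C[NH2+:8]1`. The bonds that change in this step: a hydrogen-nitrogen bond forms and a carbon-hydrogen bond breaks; the members of its class, steps that start from one molecule, drawn from two public data sets and recomputed here, share this pattern. Of a structure only the changing bonds, and which of them have an atom in common, decide on membership; 9 non-hydrogen atoms is the largest member's size.

The reactant is a neutral molecule built from two three-membered rings, each made of two carbons and one nitrogen, and the rings are joined by one carbon-carbon single bond. The first ring, as the structure is written, has a methyl group on one of its carbons and one hydrogen on its nitrogen; its other carbon is the link to C1. The second ring holds the reacting atoms and consists of C1, N8 and a methylene carbon. C1 is a stereocentre with four partners: H1, N8, the methylene carbon and the linking carbon of the first ring. N8 has three partners: C1, the methylene carbon and one hydrogen. C1 and N8 are bonded to each other, so H1 stands two bonds away from N8 in the drawing. The product has the new N8-H1 bond: N8 now bears two hydrogens and a formal positive charge, while C1 bears no hydrogen and a formal negative charge, and is drawn with no stereo mark.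

B3LYP-D3(BJ)/def2-SVP, gas phase, for energies, geometries and harmonic frequencies alike; in this class one molecule passes through the saddle point, and both barriers count from the minimum at the reactant end of the path. No vibration is ever at rest; what all of them keep at absolute zero is the zero-point energy, and its change enters the barrier. This step's barrier is 68.2 kcal/mol in electronic energy and 64.3 kcal/mol with zero-point energy: a correction of -3.9 kcal/mol. The class is counted over 197 steps: their median correction is -3.7 kcal/mol, and four in five of them fall between -4.3 kcal/mol and -3.2 kcal/mol; the step told here lies inside that range. For a further step of the class: its electronic barrier less 3.7 kcal/mol, margin 0.6 kcal/mol: enough in at least four of five counted steps. Here: 64.5 kcal/mol with the median correction, 64.3 kcal/mol by the calculation: 0.2 kcal/mol apart, inside the margin.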